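How many ways can `C=CC(=C)F` and `O=CC1CC1` join into one ring, and what separates those ways?

Start with what all the ways share. The starting structures are the same every time: the diene `F[C:4]([CH:6]=[CH2:2])=[CH2:3]`, with fluorine on C4, and `C1CC1[CH:5]=[O:8]`, with a cyclopropyl group on C5. The ends of the diene are C2 and C3, and the carbonyl group offers C5 and O8. Two new bonds must join those four atoms, and there are two pairings. In the para pairing, C2-C5 and C3-O8 form, as in `F[C:4]([CH:6]=[CH2:2])=[CH2:3].C1CC1[CH:5]=[O:8]>>F[C:4]1=[CH:6][CH2:2][C@H:5](C2CC2)[O:8][CH2:3]1`. In the meta pairing, C3-C5 and C2-O8 form, as in `F[C:4]([CH:6]=[CH2:2])=[CH2:3].C1CC1[CH:5]=[O:8]>>F[C:4]1=[CH:6][CH2:2][O:8][C@H:5](C2CC2)[CH2:3]1`. In both pairings C5-O8 drops to a single bond, C2-C6 and C4-C3 drop to single bonds, and C6-C4 rises to a double bond. The para pairing ends in `FC1=CC[C@H](C2CC2)OC1`, and the meta pairing ends in `FC1=CCO[C@H](C2CC2)C1`.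

Each pairing then goes by two names, endo and exo: the bonds that change are the same, and the name differs. Four paths stand open: endo para, endo meta, exo para and exo meta. In each of them the reacting atoms form a ring of six atoms at the transition state.

Three things are open. Which pairing has the lower barrier? Within a pairing, how far apart do endo and exo stand? And does the energy of the product go with the barrier?

To follow each path, look at the two forming bonds and at the charges on the four reacting atoms at the transition state. The charges are IAO charges and the bond orders are of Wiberg's kind, in the IAO basis, at B3LYP-D3(BJ)/def2-SVP.

Take the endo para path. Its transition state has C2-C5 at 2.02 Å and C3-O8 at 2.01 Å at the transition state of the endo para path. The ends of the diene carry -0.28 e on C2 and -0.17 e on C3. The carbonyl group has 0.16 e on C5 and -0.44 e on O8.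

Now swap the pairing and keep the name. On the endo meta path the optimised structure has C3-C5 at 2.04 Å and C2-O8 at 2.01 Å at the transition state of the endo meta path. The ends of the diene carry -0.34 e on C3 and -0.12 e on C2. The carbonyl group has 0.18 e on C5 and -0.45 e on O8.

Go back to the para pairing under its other name. The exo para path comes to C2-C5 at 2.07 Å and C3-O8 at 1.99 Å at the transition state of the exo para path. Its diene ends carry -0.29 e on C2 and -0.16 e on C3.

The exo meta path completes the set, with C3-C5 at 2.05 Å and C2-O8 at 2.01 Å at the transition state of the exo meta path. Its diene ends carry -0.34 e on C3 and -0.12 e on C2.

Where along the path do these four structures stand? The transition state is central in all four paths.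

How high does each one stand? For the energies, what follows is electronic energy at ωB97M-V/def2-TZVP on geometries from B3LYP-D3(BJ)/def2-SVP in the gas phase wherever nothing else is named, with each barrier counted from the separated molecules. In the calculation, in rising order of the barrier in electronic energy above the separated molecules at ωB97M-V/def2-TZVP//B3LYP-D3(BJ)/def2-SVP in the gas phase: the endo meta path, 27.0 kcal/mol; the exo meta path, 28.6 kcal/mol; the endo para path, 32.4 kcal/mol; the exo para path, 33.5 kcal/mol. Across the four, the calculation has a range of 6.5 kcal/mol between the lowest and the highest value of the barrier in electronic energy above the separated molecules at ωB97M-V/def2-TZVP//B3LYP-D3(BJ)/def2-SVP in the gas phase in the series.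

Now the two names within the meta pairing. Here the endo meta path is favoured over the exo meta path, of the paths computed. For the size of that gap, the barrier in electronic energy above the separated molecules at ωB97M-V/def2-TZVP//B3LYP-D3(BJ)/def2-SVP in the gas phase of the endo meta path lies 1.6 kcal/mol below that of the exo meta path. With the name held at endo and the pairing swapped, the barrier in electronic energy above the separated molecules at ωB97M-V/def2-TZVP//B3LYP-D3(BJ)/def2-SVP in the gas phase of the endo para path lies 5.4 kcal/mol above that of the endo meta path.

There remains the energy of the products, one ring for each pairing. Computed for the four paths, in rising order of the reaction energy in electronic energy between the separate, relaxed molecules of the two sides at ωB97M-V/def2-TZVP//B3LYP-D3(BJ)/def2-SVP in the gas phase: the endo meta path, -24.5 kcal/mol, and the exo meta path, -24.5 kcal/mol, about the same; the endo para path, -23.0 kcal/mol, and the exo para path, -23.0 kcal/mol, about the same.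

Does the reaction energy go along with the barrier across the four paths?

Among the four paths, in every pair that differs in both, the lower barrier in electronic energy above the separated molecules at ωB97M-V/def2-TZVP//B3LYP-D3(BJ)/def2-SVP in the gas phase goes with the lower reaction energy between the separate, relaxed molecules of the two sides; in two further pairs the barrier differs though the reaction energy does not.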